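What happens to the atoms when these two molecules meet in `C1CC12[CH:6]=[CH:5][CH:3]=[CH:8]2.c1ccc([CH:1]=[S:7])cc1>>c1ccc([C@@H:1]2[C@H:6]3C4(CC4)[C@H:8]([CH:3]=[CH:5]3)[S:7]2)cc1`, and how hard is it?

Let us begin with the drawing. Partner A is `[CH:5]1=[CH:6]C2([CH:8]=[CH:3]1)CC2`, which bears C3, C5, C6 and C8, and partner B is `[S:7]=[CH:1]c1ccccc1`, which bears C1 and S7. Partner A is a five-membered ring that shares one carbon with a three-membered ring. That shared carbon is bonded to C6 and to C8, the two ends of the diene, and C3 and C5 stand between those ends. In partner B, C1 carries a phenyl group and a hydrogen and is double-bonded to S7.

The step drawn here, read from left to right, is a hetero-Diels-Alder reaction of a diene with a thiocarbonyl compound.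

Now list the changes the drawing demands. Two new bonds form, C6-C1 and C8-S7. C6-C5 drops to a single bond, C3-C8 drops to a single bond, C1-S7 drops to a single bond, and C5-C3 rises to a double bond. So what does the saddle point between these two structures look like, and what does reaching it cost?

At the transition state the reacting atoms form a ring of six atoms, and its shape is endo, with phenyl as the reference group. The optimised structure has lengths of 2.25 Å for C6-C1 and 2.38 Å for C8-S7 at the transition state. The finished product has C6-C1 measuring 1.58 Å at the product end of the path and C8-S7 measuring 1.89 Å.

A word on terms before we go on: charges are IAO charges and bond orders are Wiberg bond orders in the IAO basis, at B3LYP-D3(BJ)/def2-SVP. How far has each new bond come at the saddle point? C6-C1 stands at 37% of its change in bond order at the transition state, and C8-S7 stands at 43% of its change in bond order. Where does that place the saddle point on the path? The transition state is central. And does the path pass through any stopping point? In the calculation, along the path the bonds change in one stage.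

Now for the energies: the level is ωB97M-V/def2-TZVP//B3LYP-D3(BJ)/def2-SVP in the gas phase, the energies are given in free energy (harmonic, 1 atm) and a barrier is counted from the separated molecules, unless something else is named. What does it cost to bend each partner into shape? The electronic distortion energy of partner B at B3LYP-D3(BJ)/def2-SVP in the gas phase, 6.4 kcal/mol, is smaller than that of partner A, 14.8 kcal/mol. Held in those shapes, the two partners have an electronic interaction energy of -19.9 kcal/mol between the two distorted partners at the transition state at B3LYP-D3(BJ)/def2-SVP in the gas phase.

How high is the climb from the separate molecules? The calculation gives a barrier of 19.6 kcal/mol above the separated molecules, in free energy (harmonic, 1 atm) at ωB97M-V/def2-TZVP//B3LYP-D3(BJ)/def2-SVP in the gas phase. And where does the step end? The computed path closes with a reaction energy that comes to -9.8 kcal/mol between the separate, relaxed molecules of the two sides, in free energy (harmonic, 1 atm) at ωB97M-V/def2-TZVP//B3LYP-D3(BJ)/def2-SVP in the gas phase.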